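`Cl[C:7](=[CH2:3])[CH:8]=[O:1].C1[CH:4]=[CH:2]1>>Cl[C:7]1=[CH:8][O:1][C@H:2]2C[C@H:4]2[CH2:3]1`

`CC[C:7](=[CH2:3])[CH:8]=[O:1].C1[CH:4]=[CH:2]1>>CC[C:7]1=[CH:8][O:1][C@H:2]2C[C@H:4]2[CH2:3]1`

The two reactions shown share their class: either one, taken from left to right as drawn, is a hetero-Diels-Alder reaction of a heterodiene with an alkene.

In the chloro member and the ethyl member alike, cyclopropene, with its double bond C4-C2, stands on the left-hand side beside an aldehyde in which C7 joins the carbonyl carbon C8 to the methylene end C3. The right-hand side of each holds a single molecule, in which a six-membered ring of O1, C2, C4, C3, C7 and C8 is fused to the three-membered ring through C4-C2. Two new bonds stand there, C3-C4 and O1-C2. The double bonds of the left-hand side are gone: C3-C7, C8-O1 and C4-C2 each drop to a single bond, while C7-C8 rises to a double bond. One group is changed: a chlorine atom on C7 in the chloro member, an ethyl group on C7 in the ethyl member. On both sides of each reaction that group sits directly on C7, an atom whose bonds change.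

Lower means more negative or less positive, and a lower member is named only where the two differ by more than 1.0 kcal/mol; structures are not part of the comparison: reactants and products are the gas-phase ones in both media; for both members the reaction energy is taken between the separate, relaxed molecules of the two sides, right-hand side less left-hand side; neither the kind of energy nor the level changes: each number is an electronic reaction energy at B3LYP-D3(BJ)/def2-SVP.

The chloro member's reaction energy in the gas phase amounts to -57.9 kcal/mol, the ethyl member's to -54.7 kcal/mol; the difference comes to 3.2 kcal/mol, and the lower value belongs to the chloro member.

The reaction energies in a conductor-like polarizable continuum model of toluene are -57.0 kcal/mol (the chloro member) and -53.2 kcal/mol (the ethyl member); the two differ by 3.8 kcal/mol, with the chloro member the lower.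

Subtracting the chloro member's reaction energy from the ethyl member's gives the energy of a formal exchange: the ethyl member's reaction forwards, the chloro member's backwards.

Between the gas phase and the conductor-like model of toluene the shifts in reaction energy are +0.9 kcal/mol for the chloro member, +1.5 kcal/mol for the ethyl member; the difference between the two changes by 0.6 kcal/mol, from +3.2 kcal/mol to +3.8 kcal/mol.

From 141 reactions of this class 112 pairs were formed and counted: one reaction energy shifts by 1.4 kcal/mol and a pair's difference by 0.3 kcal/mol (median sizes); in eight pairs out of ten the difference changes by 0.7 kcal/mol at most; 76 pairs can be ranked in the gas phase, and in the conductor-like model of toluene the ranking is unchanged in 74, reversed in none and lost, as too close, in 2; that count includes this pair.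

On a further pair from this class, estimate the difference in the conductor-like model of toluene by the one in the gas phase; eight times out of ten the two lie within 0.7 kcal/mol; the lower member stays the lower in 74 of 76 pairs that can be ranked; one reaction energy alone shifts by 1.4 kcal/mol in the median, at least double the 0.3 kcal/mol of a difference; the counts compare one setting with the other and give no verdict on the continuum model.

Carried over unchanged, this pair's difference would be off by 0.6 kcal/mol, within the 0.7 kcal/mol allowed; in the gas phase as in the conductor-like model of toluene, the lower reaction energy belongs to the chloro member.

How often such an estimate holds was counted on some computed cases of the class; for further cases it may hold less often.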